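The forecaster could see the structures of this step and the bonds that change, and it could see no number of the calculation: no energy, no distance, no bond order. The step as drawn is `Clc1ccc([CH:9]=[N+:4]=[N-:5])cc1.C/[CH:6]=[CH:1]/C=O>>C[C@H:6]1[N:5]=[N:4][C@H:9](c2ccc(Cl)cc2)[C@@H:1]1C=O`. As drawn, from left to right, this step is a 1,3-dipolar cycloaddition of a diazo compound to an alkene. Partner A is `[N-:5]=[N+:4]=[CH:9]c1ccc(Cl)cc1`, which bears N4, N5 and C9, and partner B is `C/[CH:6]=[CH:1]/C=O`, which bears C1 and C6.

What can be read off the drawing? C9-C1 and N5-C6 are the two bonds that form, and they close a ring of five atoms in the product: C1, C6, N5, N4 and C9. C9 carries the para-chlorophenyl group, C1 carries the aldehyde group, and C6 carries the methyl group. In the product N4 and N5 are joined by a double bond, and C1 and C6 by a single bond, while C9-N4 has dropped from a double to a single bond.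

Where should the two new contacts stand at the transition state? The forecaster reasoned that C9 would act as the nucleophilic end of the dipole. It expected the flow of electrons into the alkene to concentrate at the C9-C1 contact next to the aldehyde group. It expected the methyl group on C6 to keep N5 at a long distance. The forecaster concluded that C9-C1 would be the shorter contact and N5-C6 the much longer one.

How high should the barrier be? The forecaster reasoned that joining C9 to the aldehyde-bearing C1 would be the electronically poorer pairing. That pairing should add to the barrier. The forecaster thought that the para-chlorophenyl group on C9 would stabilise the dipole and slightly weaken its nucleophilicity. That too should add to the barrier.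

Where on the path should the transition state lie? The forecaster expected it to lie early. It reasoned that bond formation would largely come beyond the crossing.

What does the calculation find, then? The path has a single stage. The saddle point on it has a single imaginary frequency of 397i cm-1, and the reacting atoms form a ring of five atoms there. C9-C1 makes up 50% of the stretching of the two forming bonds in the imaginary mode, and N5-C6 makes up 50% of the stretching of the two forming bonds in the imaginary mode.

Now the contact at C9. The optimised structure has a C9-C1 distance of 2.30 Å at the transition state. The forecast of 2.22 Å for C9-C1 came out 0.08 Å too short, which counts as a hit.

The contact at C6 comes out with an N5-C6 distance of 2.07 Å. The forecast of 2.50 Å for N5-C6 came out 0.43 Å too long. Once the ring stands closed, the same two bonds have a C9-C1 distance of 1.56 Å at the product end of the path and an N5-C6 distance of 1.49 Å.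

How high is the climb? Here the level is ωB97M-V/def2-TZVP//B3LYP-D3(BJ)/def2-SVP in the gas phase, energies are told in electronic energy and a barrier is measured from the complex of the two partners, save where something else is named. On the cost of reaching the saddle point, the electronic distortion energy of partner A at B3LYP-D3(BJ)/def2-SVP in the gas phase, 22.0 kcal/mol, is larger than that of partner B, 9.2 kcal/mol. Beside that stands an electronic interaction energy of -20.6 kcal/mol between the two distorted partners at the transition state at B3LYP-D3(BJ)/def2-SVP in the gas phase. The 22.0 kcal/mol of electronic energy to distort partner A, the 9.2 kcal/mol of electronic energy to distort partner B and the electronic interaction energy of -20.6 kcal/mol between them add up to the barrier of 10.6 kcal/mol in electronic energy above the separated molecules at B3LYP-D3(BJ)/def2-SVP in the gas phase. On the scale named above, the climb comes out as a barrier of 21.5 kcal/mol in electronic energy above the complex of the two partners at ωB97M-V/def2-TZVP//B3LYP-D3(BJ)/def2-SVP in the gas phase. The blind forecast of 14.0 kcal/mol for the barrier in electronic energy above the complex of the two partners at ωB97M-V/def2-TZVP//B3LYP-D3(BJ)/def2-SVP in the gas phase came out 7.5 kcal/mol too low.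

What lies at the end of the path? The path ends in the ring, and the calculation assigns it a reaction energy of -24.6 kcal/mol in electronic energy between the minima at the two ends of the path at ωB97M-V/def2-TZVP//B3LYP-D3(BJ)/def2-SVP in the gas phase.

What remains is the place of the saddle point on the path. By bond order is meant the Wiberg bond order in the IAO basis, by charge the IAO charge, at B3LYP-D3(BJ)/def2-SVP. Among the forming bonds the saddle point shows a bond order of 0.30 for C9-C1 at the transition state and a bond order of 0.41 for N5-C6. In the bonds that the partners bring along it shows a bond order of 1.26 for C9-N4, a bond order of 1.42 for C1-C6 and a bond order of 2.21 for N5-N4. C9-C1 has made 32% of its change in bond order, and N5-C6 has made 42% of its change in bond order. On average the two forming bonds stand at 37% of their change in bond order. The blind forecast that the transition state would be early holds: the transition state is early.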